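`c1c(ccc(c1)[S:2][C@H:1]1[C@H:8]([O:7]C(=O)C)[C@@H:4]([O:11]C(C)=O)[C@H:3]([C@H:9]([O:6]1)[CH2:5]OC(=O)C)[OH:10])[N+](=O)[O-]`

You have two rings here: a saturated ring closed by the oxygen O6, and an aromatic ring bearing a nitro group. They share no atom. A single sulfur, S2, bonds to C1 of the saturated ring and to the aromatic ring, which makes a thioether link between them. Here is the drawing: `c1c(ccc(c1)[S:2][C@H:1]1[C@H:8]([O:7]C(=O)C)[C@@H:4]([O:11]C(C)=O)[C@H:3]([C@H:9]([O:6]1)[CH2:5]OC(=O)C)[OH:10])[N+](=O)[O-]`

Now find the moving part. It is the closed loop C9, C3, C4, C8, C1 and O6, while the aromatic ring simply hangs from S2. Which kind of change is this? No bond forms or breaks: this is a tetrahydropyran ring leaving its chair. Where do the numbers come from? Both geometries and energies rest on OrbMol v2, which is a neural network potential. Look next at the groups around the loop, the acetate arm through C5, the acetates through O11 and O7, and the free hydroxyl O10. In the chair, C5 on C9 is equatorial, O10 on C3 is axial, O11 on C4 is equatorial, O7 on C8 is equatorial and S2 on C1 is equatorial. A chair with an axial group need not be the lower of the ring's two chairs. The ring starts as a chair and ends as a twist-boat.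

The forecaster, given only the drawing and the motion, judged the starting chair comfortable, with just the free hydroxyl O10 out of line. Leaving it meant paying torsional strain, as ring bonds passed through eclipsed arrangements, above all along C3-C4 and C4-C8, though the forecaster thought the ring oxygen O6 softened that cost a little. On the way, the large groups were pushed towards pseudoaxial places, the neighbouring acetates on O11 and O7 were squeezed, and O10 gained some relief by moving outward. In the gas phase, the forecaster reasoned, that hydroxyl probably donated a hydrogen bond to a nearby acetate carbonyl, and stretching this bond added to the cost of the top, although the flexible arm could follow. At C1, tilting S2 towards a pseudoaxial place seemed to help the twist form a little, and new contacts between the acetates and the aryl ring appeared to keep that form only moderately above the chair.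

What did the calculation find? Barriers count from the starting minimum, in gas-phase electronic energy, where nothing else is named. The ring must pay a 7.2 kcal/mol barrier in electronic energy to leave the chair. The path was followed from a single starting conformer. For the barrier in electronic energy the forecast was 10.5 kcal/mol, 3.3 kcal/mol too high. With vibrations counted, you get 8.0 kcal/mol as the free energy of activation at 298 K (Grimme's treatment of low modes). Where does the path end? The end lies 3.4 kcal/mol above the start in electronic energy. The guess for end minus start in electronic energy, 5.5 kcal/mol, proved 2.1 kcal/mol too high. In free energy at 298 K, end minus start is 4.1 kcal/mol. The twist-boat sits behind a barrier of 3.8 kcal/mol in electronic energy for the way back. And how does the ring's shape travel along the path? The total pucker of the ring moves from 0.56 Å through 0.53 Å at the transition state to 0.69 Å. What stands behind those energies? The potential was built to copy ωB97M-V with def2-TZVPD. What remains open? Other ways out of this chair, and the other chair, were not computed.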